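Which bonds change in `C[C:4]1=[CH:2][C@H:1](Br)[O:7]1>>C[C:4](/[CH:2]=[CH:1]\Br)=[O:7]`, and what sits at the atoms that react?

A bromine atom and a hydrogen sit on C1, a hydrogen sits on C2, and a methyl group sits on C4. As drawn, from left to right, this step is a four-electron ring opening of a 2H-oxete.

In the reactant, O7, C4, C2 and C1 make up a four-membered ring, with O7 joined to both C1 and C4 and the stereocentre at C1. The O7-C1 bond breaks, and the ring opens into a chain. O7-C4 rises to a double bond, and O7 is the carbonyl oxygen of a methyl ketone in the product. C4-C2 drops to a single bond. C2-C1 rises to a double bond, with C4 and the bromine drawn cis across it. The product has no stereocentre.

The barriers told here are electronic energies, all at B3LYP-D3(BJ)/def2-SVP; no structure was relaxed in a solvent model: each such model acts on the gas-phase geometries as they are; every barrier is taken from the reactant at its lowest located minimum. From a conductor-like polarizable continuum model of acetonitrile to the SMD (solvation model based on density) continuum model of acetonitrile this step's barrier goes from 30.4 kcal/mol to 30.9 kcal/mol, and the shift is +0.5 kcal/mol. Taking the 318 counted steps of the class together, eight of ten shifts lie from +0.1 kcal/mol to +0.5 kcal/mol, around a median of +0.3 kcal/mol; this step, itself counted, lies at the upper edge of that span. Where a further step of this class comes in, the class's rule gives that step's barrier in the SMD model of acetonitrile as the one in the conductor-like model of acetonitrile plus 0.3 kcal/mol, in most cases within 0.2 kcal/mol (so far does the span reach from its median); such a margin leaves each model's own error aside; more than half of the median shift is margin here (0.2 kcal/mol of 0.3 kcal/mol): the direction carries to a further step, the size much less so. With this step's own numbers the rule reads 30.4 kcal/mol plus 0.3 kcal/mol, or 30.7 kcal/mol, while the SMD model of acetonitrile gives 30.9 kcal/mol, and that leaves 0.2 kcal/mol, inside the margin; without the 0.3 kcal/mol of the rule the gap is 0.5 kcal/mol.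

How often such an estimate holds was counted on some computed cases of the class; for further cases it may hold less often.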